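`CCC(=O)[N-:4][N+:5](C)=[CH2:2].C[Se][CH:7]=[CH2:9]`

Two bonds form, C2-C7 and N4-C9. Two others change as drawn: C2-N5 drops to a single bond and C7-C9 drops to a single bond. Take nothing on trust and check that against the drawing: `CCC(=O)[N-:4][N+:5](C)=[CH2:2].C[Se][CH:7]=[CH2:9]>>CCC(=O)[N:4]1[N:5](C)[CH2:2][C@H:7]([Se]C)[CH2:9]1`. On the left, N4 carries the negative charge and the propanoyl group. N5 carries the positive charge and a methyl group, and it is double-bonded to the methylene carbon C2. The partner has a methylseleno group on C7 and a methylene end at C9. The labels fix the pairing: C2 meets C7, the carbon that bears selenium, and N4 meets C9. On the right, the atoms run N4, N5, C2, C7, C9 and back to N4. The product holds a five-membered ring. Both formal charges are gone from its drawing. The methylseleno group stays on C7, and the propanoyl group stays on N4.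

The step drawn here, read from left to right, is a 1,3-dipolar cycloaddition of an azomethine imine to an alkene. The shape of the transition state in the calculation is exo, with the methylseleno group as the reference group. The drawing ends there, and every further claim needs a calculated number behind it. Throughout, unless something else is named, barriers are counted from the complex of the two partners and given in electronic energy, in the gas phase, at B3LYP-D3(BJ)/def2-SVP. In the same way, the bond orders are of Wiberg's kind, in the IAO basis and the charges are IAO charges.

Where do C2 and N4 stand relative to C7 and C9 on the way up? Once 24% of the stretch of the path in which the bonds change lies behind, the electronic energy at B3LYP-D3(BJ)/def2-SVP in the gas phase has come to 9.2 kcal/mol above the complex of the two partners; C2-C7 measures 2.59 Å (bond order 0.12), N4-C9 measures 2.43 Å (0.13).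

How high is the top of the path? The climb comes out as a 13.1 kcal/mol barrier at B3LYP-D3(BJ)/def2-SVP in the gas phase, in electronic energy, above the complex of the two partners. Beside it stands a 16.2 kcal/mol barrier at ωB97M-V/def2-TZVP//B3LYP-D3(BJ)/def2-SVP in the gas phase, in electronic energy, above the complex of the two partners.

Where does the transition state lie? The transition state comes at 47% of the stretch of the path in which the bonds change.

Is that early or late? Early or late is judged here by the bond orders: on average the two forming bonds have come 34% of their way at the transition state (early under 40%, late over 60%), which makes it early; the place on the way, in per cent of the stretch, is a second measure.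

What do C2-C7 and N4-C9 measure at the next point of the path? Once 50% of the stretch of the path in which the bonds change lies behind, the electronic energy at B3LYP-D3(BJ)/def2-SVP in the gas phase has come to 12.9 kcal/mol above the complex of the two partners; C2-C7 measures 2.20 Å (bond order 0.40), N4-C9 measures 2.19 Å (0.35). At 50% of that stretch the path is not yet at its end: the energy there lies 49.7 kcal/mol above the minimum at the product end of the path. Across the whole path, the calculation gives a reaction energy of -36.8 kcal/mol at B3LYP-D3(BJ)/def2-SVP in the gas phase, in electronic energy, between the minima at the two ends of the path.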